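The forecaster could see the two drawn structures, the list of bonds that change, and the method to be used. It could see no energy, no distance and no bond order. The open chain is `N[C:1](=[C:5]=O)/[CH:3]=[C:2](\N)O` and the ring is `N[C:1]1=[CH:3][C@@:2](N)(O)[C:5]1=O`.

Read off the drawing, the job is plain enough. C5 is the middle carbon of a ketene, joined to C1, which carries an amino group. C1 is joined to C3, and C3 to C2, which carries an amino group and a hydroxy group. C2-C5 forms, and that gives a ring of four carbons with the former ketene carbon as a ring ketone. C2-C3 drops to a single bond. C1-C3 rises to a double bond. C1-C5 drops to a single bond. No bond is broken outright.

The forecaster reasoned that the amino group on C1 feeds electron density into the ketene and stabilises the open chain, a mistaken premise, since an amino group on that carbon is known to destabilise a ketene. It thought that C2 is depleted by its two heteroatoms, and that C3 would be the nucleophilic end of that double bond. The closure would still need C2 to attack C5, so the forecaster judged that the polarisation of the chain works against the new bond. The forecaster argued that closing the chain to a small ring should cost conjugation, and that the closure should therefore run against the energy gradient. From this the forecaster inferred that the transition state would look like the ring, with the two carbons already close and C2 pyramidalised. The barrier was expected to lie above that of an unsubstituted chain of this kind, since the donor groups were thought, partly on that mistaken premise about the ketene, to hold the open form down.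

Now the calculation. As to the course of the closure, the path has a single stage. The reacting atoms form a ring of four atoms at the saddle point, which has a single imaginary frequency of 477i cm-1. The calculation gives C2-C5 measuring 2.27 Å at the transition state, against C2-C5 measuring 1.57 Å at the product end of the path.

A word on definitions: bond orders are Wiberg bond orders in the IAO basis and charges are IAO charges, at B3LYP-D3(BJ)/def2-SVP. By that count, C2-C5 stands at 34% of its change in bond order at the transition state. The calculation gives C2-C5 with a bond order of 0.31. Around the chain it gives C2-C3 with a bond order of 1.31, C1-C3 with a bond order of 1.33 and C1-C5 with a bond order of 1.27.

The charges on the two carbons that meet can be looked at too. The open chain has a charge of 0.32 e on C2 at the reactant end of the path and a charge of 0.40 e on C5. The saddle point has a charge of 0.26 e on C2 at the transition state and a charge of 0.25 e on C5.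

Then the energies, and their convention: what follows is electronic energy at ωB97M-V/def2-TZVP on geometries from B3LYP-D3(BJ)/def2-SVP in the gas phase wherever nothing else is named, with each barrier counted from the minimum at the reactant end of the path. The calculation gives a barrier of 30.6 kcal/mol in electronic energy above the minimum at the reactant end of the path at ωB97M-V/def2-TZVP//B3LYP-D3(BJ)/def2-SVP in the gas phase. For the whole step it gives a reaction energy of -7.3 kcal/mol in electronic energy between the minima at the two ends of the path at ωB97M-V/def2-TZVP//B3LYP-D3(BJ)/def2-SVP in the gas phase. At this level, the forecaster's guess that the closure would run uphill does not hold.

That leaves the three verdicts. On where the saddle point lies: the blind forecast that the transition state would be late does not hold: the saddle point is early. On the distance between the two carbons: the blind forecast of 1.98 Å for C2-C5 at the transition state came out 0.29 Å too short. On the height of the climb: the blind forecast of 22.0 kcal/mol for the barrier in electronic energy above the minimum at the reactant end of the path at ωB97M-V/def2-TZVP//B3LYP-D3(BJ)/def2-SVP in the gas phase came out 8.6 kcal/mol too low.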